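`[H]/[N:6]=[CH:4]\[C:5](C)=[C:1]=C`

The step, by the bonds that have to be made and broken at N6, C1, C5 and C4: `[H]/[N:6]=[CH:4]\[C:5](C)=[C:1]=C>>C=[C:1]1[NH:6][CH:4]=[C:5]1C`. The steps of its class are taken from two public data sets and computed anew: those in which the same pattern of bonds between the same elements forms, breaks and changes in order. Nothing breaks outright and one bond has to be made, N6-C1; the other three changes are changes of order along the same chain of atoms. The reactant is an open chain with no ring in it, an imine joined through a single bond to an allene. N6 carries one hydrogen and a double bond to C4. C4 carries one hydrogen and the single bond to C5. C5 carries a methyl group and a double bond to C1. C1 is the middle carbon of the allene, with no hydrogen and two double bonds, one to C5 and one to a methylene end. Read along the chain, the reacting atoms run N6, C4, C5, C1, and N6 and C1 are the two ends of that run. N6-C1 is the new bond. C5-C1 drops to a single bond. C4-N6 drops to a single bond. C5-C4 rises to a double bond. No hydrogen shifts between atoms and no atom leaves. At the saddle point the reacting atoms form a ring of four atoms. The product is one molecule with a four-membered ring of one nitrogen and three carbons, closed by N6-C1; C1 now bears the methylene end outside the ring, N6 bears its hydrogen between C1 and C4, and C5 bears its methyl group. Barriers from the minimum at the reactant end of the path, in electronic energy, in the gas phase, on geometries optimised at B3LYP-D3(BJ)/def2-SVP. The barrier of this step: 48.1 kcal/mol at M06-2X/def2-TZVP; 46.7 kcal/mol at ωB97M-V/def2-TZVP; the move, -1.4 kcal/mol. For that change the class's median is -1.6 kcal/mol over 261 steps computed alike; eight of ten lie between -2.2 kcal/mol and -1.2 kcal/mol; this step lies inside that span. For a next step of this class computed alike: add the class's median to the barrier at M06-2X/def2-TZVP and allow for 0.6 kcal/mol: in eight of ten or more of these steps the sum lay that near the barrier at ωB97M-V/def2-TZVP. For this step too the sum came within the allowance: 46.5 kcal/mol, 0.2 kcal/mol from its barrier at ωB97M-V/def2-TZVP; without the median added the miss is 1.4 kcal/mol; this step is one of the 261 steps counted.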